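`CN(C)C(=O)[C@@H:5]1[CH2:1][CH2:8][C:4]1=O`

Two bonds have to break, C5-C1 and C8-C4, and none has to be made between atoms that start out unbonded: `CN(C)C(=O)[C@@H:5]1[CH2:1][CH2:8][C:4]1=O>>CN(C)C(=O)[CH:5]=[C:4]=O.[CH2:1]=[CH2:8]`. As drawn, from left to right, this step is a [2+2] cycloreversion of a cyclobutanone to a ketene and an alkene. On the left stands one molecule, a ring of four carbons that carries a ketone and, on the neighbouring ring carbon, a dimethylamide group. C4 is the ketone carbon. C5 is bonded to C4 and carries the dimethylamide group, through that group's carbonyl carbon, plus one hydrogen; as drawn, C5 is a stereocentre. C1 and C8 are the two methylene carbons of the ring: C1 is bonded to C5 and to C8, and C8 is bonded to C4. On the right stand two separate molecules. One is the ketene, in which C4 has just two neighbours, its oxygen and C5, and C5 has lost its stereocentre. C5-C4 rises to a double bond. The other molecule is ethene, built from C1 and C8 with two hydrogens on each carbon. C1-C8 rises to a double bond. Each reaction energy is taken between the separate, relaxed molecules of the two sides; the comparison is of electronic energies in the gas phase; both levels are run on one set of geometries, from B3LYP-D3(BJ)/def2-SVP. From B3LYP-D3(BJ)/def2-SVP to B3LYP-D3(BJ)/def2-TZVP this step's reaction energy goes from 29.0 kcal/mol to 21.6 kcal/mol; that is a shift of -7.4 kcal/mol. Over 53 counted steps of this class, the shift has a median of -6.6 kcal/mol, eight of ten from -7.3 kcal/mol to -6.1 kcal/mol; this step is among those counted and lies under that span. On a further step of the class, take 6.6 kcal/mol off its reaction energy at B3LYP-D3(BJ)/def2-SVP to estimate the one at B3LYP-D3(BJ)/def2-TZVP, allowing 0.7 kcal/mol (how far the span above reaches from its median); what the margin covers is the shift's spread among the counted steps, not the error of either level. On this step: 29.0 kcal/mol less 6.6 kcal/mol gives 22.4 kcal/mol, against 21.6 kcal/mol at B3LYP-D3(BJ)/def2-TZVP; the difference, 0.8 kcal/mol, is outside the margin.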